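On seeing `Cn1cc[n:3]c1.CCC[C@H:8](C)[Br:6]>>CCC[C@@H:8](C)[n+:3]1ccn(C)c1.[Br-:6]`, the forecaster reasoned that the bare ring nitrogen N3 would attack C8 from the side away from bromine and push bromide out in a single move.

The step drawn here, read from left to right, is a Menshutkin-type alkylation of an azine or azole at nitrogen by an alkyl halide. Partner A is `Cn1cc[n:3]c1`, which bears N3, and partner B is `CCC[C@H:8](C)[Br:6]`, which bears Br6 and C8. The ring of partner A has five atoms, two of them nitrogen. One nitrogen carries a methyl group, and the other is N3, which carries no group. In partner B the chain runs to five carbons, and the bromine is on the second of them. C8 holds that bromine, a methyl group, a propyl chain and one hydrogen. In the drawn product N3-C8 has formed and C8-Br6 has broken. The ring is now a cation, and bromide is a free anion.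

The forecaster judged that the methyl group and the propyl chain on C8 would make the approach somewhat harder than at a primary halide. It reasoned that the same groups would also ease a partial positive charge on C8 a little. The forecaster argued that bromide should be a good leaving group and that N3 should be a reasonably strong nucleophile. A neutral pair would have to build charge on the way to a cation and an anion, and the forecaster thought the medium would ease that without removing the climb. The forecaster guessed a figure for the barrier above the complex of the two partners and a length for each of the two changing bonds. It pictured C8-Br6 stretched well beyond its normal length and N3-C8 clearly engaged. The forecaster concluded that both bonds would be extended in a balanced way and that the transition state would be central.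

For the calculation, the level is ωB97M-V/def2-TZVP//B3LYP-D3(BJ)/ma-def2-SVP (with p functions on hydrogen) in a conductor-like polarizable continuum model of acetonitrile, the energies are given in electronic energy and a barrier is counted from the complex of the two partners, unless something else is named; the geometries were optimised in that medium too. Take the frontier orbitals of the two partners. Partner A brings the HOMO of partner A at -6.6 eV at B3LYP-D3(BJ)/ma-def2-SVP (with p functions on hydrogen) and the LUMO of partner A at 0.0 eV at B3LYP-D3(BJ)/ma-def2-SVP (with p functions on hydrogen). Partner B brings the HOMO of partner B at -7.7 eV at B3LYP-D3(BJ)/ma-def2-SVP (with p functions on hydrogen) and the LUMO of partner B at -0.6 eV at B3LYP-D3(BJ)/ma-def2-SVP (with p functions on hydrogen). The gap from the HOMO of partner A to the LUMO of partner B at B3LYP-D3(BJ)/ma-def2-SVP (with p functions on hydrogen), 6.0 eV, is smaller than the gap from the HOMO of partner B to the LUMO of partner A at B3LYP-D3(BJ)/ma-def2-SVP (with p functions on hydrogen), 7.7 eV.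

How high is the climb from the complex? The calculation puts the step at a barrier of 20.3 kcal/mol at ωB97M-V/def2-TZVP//B3LYP-D3(BJ)/ma-def2-SVP (with p functions on hydrogen) in a conductor-like polarizable continuum model of acetonitrile, in electronic energy, above the complex of the two partners. The blind forecast of 22.0 kcal/mol for the barrier in electronic energy above the complex of the two partners at ωB97M-V/def2-TZVP//B3LYP-D3(BJ)/ma-def2-SVP (with p functions on hydrogen) in a conductor-like polarizable continuum model of acetonitrile was 1.7 kcal/mol too high, which counts as a hit. Over the whole step there is a -24.9 kcal/mol reaction energy at ωB97M-V/def2-TZVP//B3LYP-D3(BJ)/ma-def2-SVP (with p functions on hydrogen) in a conductor-like polarizable continuum model of acetonitrile, in electronic energy, between the minima at the two ends of the path.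

Now the saddle point itself, which carries a single imaginary frequency of 303i cm-1. Of the stretching of the two forming and breaking bonds in the imaginary mode, N3-C8 makes up 52%. The breaking bond is the place to begin, with C8-Br6 at 2.03 Å at the reactant end of the path and C8-Br6 at 2.63 Å at the transition state. The forecast of 2.50 Å for C8-Br6 was 0.13 Å too short, which counts as a hit. The forming bond comes next, with N3-C8 at 1.48 Å at the product end of the path and N3-C8 at 2.39 Å at the transition state. The forecast of 2.10 Å for N3-C8 was 0.29 Å too short.

How far have the two bonds come at that point? By bond order is meant the Wiberg bond order in the IAO basis, by charge the IAO charge, at B3LYP-D3(BJ)/ma-def2-SVP (with p functions on hydrogen). The optimised structure has an N3-C8 bond order of 0.20 at the transition state and a C8-Br6 bond order of 0.40. Against the two ends of the path, N3-C8 stands at 21% of its change in bond order, and C8-Br6 stands at 56% of its change in bond order. The two forming and breaking bonds have made 39% of their change in bond order on average. Set side by side, the two bonds give a synchronicity of 0.54 at the transition state. C8-Br6 is further along than N3-C8 at the transition state. The two bonds are less balanced than the forecaster guessed. The blind forecast that the transition state would be central does not hold: the saddle point is early.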